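`C[N:7]([SiH3:4])[C:2](OC1CCC1)=[O:3]`

Notes to self: what "the barrier" of this silyl step means.

On the left, N7 carries a methyl group and a silyl group and is bonded to C2. C2 also holds the doubly bonded O3 and a second oxygen, which leads on to a cyclobutyl group. The step as drawn is `C[N:7]([SiH3:4])[C:2](OC1CCC1)=[O:3]>>C/[N:7]=[C:2](\OC1CCC1)[O:3][SiH3:4]`.

As drawn, from left to right, this step is a 1,3-shift of a silyl group from nitrogen to oxygen.

Reading the two sides against each other: Si4-O3 forms, Si4-N7 breaks, N7-C2 rises to a double bond and C2-O3 drops to a single bond. The methyl group and the cyclobutyl group stay where they are as drawn.

From the structures alone, the forecaster expected Si4, N7, C2 and O3 to form a cyclic saddle point, with silicon between nitrogen and oxygen. The forecaster reasoned that silicon would expand its coordination readily there. It reasoned that the small silyl group would ease the shift further. The forecaster judged the height of the barrier from these points.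

For the overall energy, the forecaster argued that a silicon-oxygen bond would be markedly stronger than a silicon-nitrogen bond. It argued that the carbon-oxygen double bond on the left would be worth more than the carbon-nitrogen double bond on the right. The forecaster concluded that the silicon-oxygen bond would tip the balance and that the right side would lie slightly below the left.

Now the bookkeeping: energies are given in electronic energy at ωB97M-V/def2-TZVP//B3LYP-D3(BJ)/def2-SVP in the gas phase, unless something else is named, and a barrier is counted from the reactant at its lowest located minimum.

For this saddle point the calculation has a barrier in electronic energy above the reactant at its lowest located minimum at ωB97M-V/def2-TZVP//B3LYP-D3(BJ)/def2-SVP in the gas phase that comes to 16.9 kcal/mol.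

The blind forecast of 22.0 kcal/mol for the barrier in electronic energy above the reactant at its lowest located minimum at ωB97M-V/def2-TZVP//B3LYP-D3(BJ)/def2-SVP in the gas phase was 5.1 kcal/mol too high.

The second starting point on hand is the path's own reactant end, with a barrier in electronic energy above the minimum at the reactant end of the path at ωB97M-V/def2-TZVP//B3LYP-D3(BJ)/def2-SVP in the gas phase that comes to 17.0 kcal/mol.

Next comes the level of theory. Keeping the structures of the saddle point and of the minima on both sides as B3LYP-D3(BJ)/def2-SVP gave them, the barrier in electronic energy above the reactant at its lowest located minimum in the gas phase is 19.8 kcal/mol at B3LYP-D3(BJ)/def2-SVP, 21.4 kcal/mol at M06-2X/6-311+G(d,p), 18.1 kcal/mol at PBE0-D3(BJ)/def2-SVP, 19.6 kcal/mol at ωB97X-D/def2-SVP and 16.9 kcal/mol at ωB97M-V/def2-TZVP.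

Now each shift against the level that made the geometries. One functional: going from B3LYP-D3(BJ)/def2-SVP to M06-2X/6-311+G(d,p)//B3LYP-D3(BJ)/def2-SVP, in electronic energy in the gas phase, raises the barrier, counted from the reactant at its lowest located minimum, by 1.7 kcal/mol. A second one: going from B3LYP-D3(BJ)/def2-SVP to PBE0-D3(BJ)/def2-SVP//B3LYP-D3(BJ)/def2-SVP, in electronic energy in the gas phase, lowers the barrier, counted from the reactant at its lowest located minimum, by 1.7 kcal/mol. And a third: going from B3LYP-D3(BJ)/def2-SVP to ωB97X-D/def2-SVP//B3LYP-D3(BJ)/def2-SVP, in electronic energy in the gas phase, moves the barrier, counted from the reactant at its lowest located minimum, by 0.2 kcal/mol, which counts as about the same.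

Solvent comes in last. One continuum treatment to begin with: going from the gas phase to a conductor-like polarizable continuum model of acetonitrile at B3LYP-D3(BJ)/def2-SVP, in electronic energy, moves the barrier, counted from the reactant at its lowest located minimum, by 0.0 kcal/mol, which counts as about the same. Same solvent, second model: going from the gas phase to the SMD (solvation model based on density) continuum model of acetonitrile at B3LYP-D3(BJ)/def2-SVP, in electronic energy, moves the barrier, counted from the reactant at its lowest located minimum, by 0.6 kcal/mol, which counts as about the same. Then the other solvent: going from the gas phase to a conductor-like polarizable continuum model of toluene at B3LYP-D3(BJ)/def2-SVP, in electronic energy, moves the barrier, counted from the reactant at its lowest located minimum, by 0.0 kcal/mol, which counts as about the same. And its second model: going from the gas phase to the SMD (solvation model based on density) continuum model of toluene at B3LYP-D3(BJ)/def2-SVP, in electronic energy, moves the barrier, counted from the reactant at its lowest located minimum, by 0.2 kcal/mol, which counts as about the same.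

That leaves where the step leads. This step has an 11.4 kcal/mol reaction energy in electronic energy between the minima at the two ends of the path at ωB97M-V/def2-TZVP//B3LYP-D3(BJ)/def2-SVP in the gas phase. The geometry's own level has a 12.8 kcal/mol reaction energy in electronic energy between the minima at the two ends of the path at B3LYP-D3(BJ)/def2-SVP in the gas phase. The third figure is an 11.3 kcal/mol reaction energy in electronic energy between the separate, relaxed molecules of the two sides at ωB97M-V/def2-TZVP//B3LYP-D3(BJ)/def2-SVP in the gas phase.

The blind forecast of -4.0 kcal/mol for the reaction energy in electronic energy between the separate, relaxed molecules of the two sides at ωB97M-V/def2-TZVP//B3LYP-D3(BJ)/def2-SVP in the gas phase was 15.3 kcal/mol too low.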